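On the left of `CC[B:2](CC)[C@H:4]1[CH:1]=[CH:8][CH:9]=[C:5]1Br>>CC[B:2](CC)[C@@H:1]1[CH:4]=[C:5](Br)[CH:9]=[CH:8]1`, a boron carrying two ethyl groups sits on C4 of a ring of five carbons, and C4 also has a hydrogen. C4 has two ring neighbours: C1, which carries a hydrogen, and C5, which carries the bromine. On the right, the boron sits on C1 and the bromine is still on C5, so B2-C1 forms and B2-C4 breaks. The double bonds in the ring change places as well. C4-C5 rises to a double bond and C8-C9 rises to a double bond, while C1-C8 drops to a single bond and C9-C5 drops to a single bond.

As drawn, from left to right, this step is a [1,5]-sigmatropic shift of a boryl group around a cyclopentadiene ring.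

The saddle point and the minima on both sides were optimised at B3LYP-D3(BJ)/def2-SVP in gas phase, and each other level here is a single point on those structures. As someone planning to handle this compound, I have two questions. How high is the barrier to moving the boron from C4 to C1? How much energy separates the two ring structures? And what does each level give for these numbers?

Energies are given in electronic energy at B3LYP-D3(BJ)/def2-SVP in the gas phase and a barrier is counted from the reactant at its lowest located minimum, unless something else is named. The geometry's own level gives a barrier of 4.9 kcal/mol at B3LYP-D3(BJ)/def2-SVP in the gas phase, in electronic energy, above the reactant at its lowest located minimum. For the two ends of the step, the calculation has a 1.5 kcal/mol reaction energy at B3LYP-D3(BJ)/def2-SVP in the gas phase, in electronic energy, between the reactant and the product, each at its lowest located minimum.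

Next in line is B3LYP/def2-SVP, with the basis set unchanged. Its single point yields a barrier of 5.1 kcal/mol at B3LYP/def2-SVP//B3LYP-D3(BJ)/def2-SVP in the gas phase, in electronic energy, above the reactant at its lowest located minimum. The two ends of the step come out with a 0.7 kcal/mol reaction energy at B3LYP/def2-SVP//B3LYP-D3(BJ)/def2-SVP in the gas phase, in electronic energy, between the reactant and the product, each at its lowest located minimum. Set against B3LYP-D3(BJ)/def2-SVP, B3LYP/def2-SVP//B3LYP-D3(BJ)/def2-SVP moves the barrier, counted from the reactant at its lowest located minimum, by 0.2 kcal/mol: the two values count as about the same; both barriers are in electronic energy in the gas phase.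

Now the basis set changes, with B3LYP/6-31G(d). On the same structures, the calculation arrives at a barrier of 5.1 kcal/mol at B3LYP/6-31G(d)//B3LYP-D3(BJ)/def2-SVP in the gas phase, in electronic energy, above the reactant at its lowest located minimum. Across the step there is a 0.2 kcal/mol reaction energy at B3LYP/6-31G(d)//B3LYP-D3(BJ)/def2-SVP in the gas phase, in electronic energy, between the reactant and the product, each at its lowest located minimum. Set against B3LYP-D3(BJ)/def2-SVP, B3LYP/6-31G(d)//B3LYP-D3(BJ)/def2-SVP moves the barrier, counted from the reactant at its lowest located minimum, by 0.2 kcal/mol: the two values count as about the same; both barriers are in electronic energy in the gas phase.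

That leaves a second functional on the original basis set, PBE0-D3(BJ)/def2-SVP. Here the saddle point lies at a barrier of 2.1 kcal/mol at PBE0-D3(BJ)/def2-SVP//B3LYP-D3(BJ)/def2-SVP in the gas phase, in electronic energy, above the reactant at its lowest located minimum. The two ring structures are separated by a 1.2 kcal/mol reaction energy at PBE0-D3(BJ)/def2-SVP//B3LYP-D3(BJ)/def2-SVP in the gas phase, in electronic energy, between the reactant and the product, each at its lowest located minimum. Set against B3LYP-D3(BJ)/def2-SVP, PBE0-D3(BJ)/def2-SVP//B3LYP-D3(BJ)/def2-SVP lowers the barrier, counted from the reactant at its lowest located minimum, by 2.8 kcal/mol; both barriers are in electronic energy in the gas phase.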